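Let us put the drawing on the board and read it: `COC(OC)[C:9]#[N+:5][S-:8].CS[CH:2]=[CH2:4]>>COC(OC)[C:9]1=[N:5][S:8][CH2:4][C@H:2]1SC`. On the left, C9 carries a carbon bearing two methoxy groups, N5 stands in the middle of the chain with its formal plus charge, and S8 sits at the end with its formal minus charge. In the partner, C2 carries the methylthio group and C4 is a bare methylene end. Two new bonds must form, C9-C2 and S8-C4, and the product ring has five atoms: C9, N5, S8, C4 and C2. C2-C4 drops to a single bond, and C9-N5 is drawn triple on the left and double on the right.

The step drawn here, read from left to right, is a 1,3-dipolar cycloaddition of a nitrile sulfide to an alkene.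

We have one set of structures: the saddle point and the minima on both sides were optimised at B3LYP-D3(BJ)/def2-SVP, and every other level is a single point on those structures. What number does each level put on this saddle point? And how far do those numbers lie from the number at the level of the optimisation?

unless something else is named, an energy here is an electronic energy at B3LYP-D3(BJ)/def2-SVP in the gas phase, and a barrier is counted from the separated molecules. We start from the calculation's own level of optimisation, with a barrier of 2.0 kcal/mol in electronic energy above the separated molecules at B3LYP-D3(BJ)/def2-SVP in the gas phase. The first single point brings a barrier of 12.4 kcal/mol in electronic energy above the separated molecules at B3LYP/def2-SVP//B3LYP-D3(BJ)/def2-SVP in the gas phase. Next comes a barrier of 6.2 kcal/mol in electronic energy above the separated molecules at B3LYP-D3(BJ)/def2-TZVP//B3LYP-D3(BJ)/def2-SVP in the gas phase. We then write down a barrier of 10.8 kcal/mol in electronic energy above the separated molecules at ωB97X-D/def2-TZVP//B3LYP-D3(BJ)/def2-SVP in the gas phase. The last entry on our board is a barrier of 7.9 kcal/mol in electronic energy above the separated molecules at ωB97M-V/def2-TZVP//B3LYP-D3(BJ)/def2-SVP in the gas phase.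

Now the two ends of the step, with the five-membered ring on the right. We begin with a reaction energy in electronic energy between the separate, relaxed molecules of the two sides at B3LYP-D3(BJ)/def2-SVP in the gas phase that comes to -48.3 kcal/mol. The single points follow in the same sequence, opening with a reaction energy in electronic energy between the separate, relaxed molecules of the two sides at B3LYP/def2-SVP//B3LYP-D3(BJ)/def2-SVP in the gas phase that comes to -37.7 kcal/mol. Beside it we place a reaction energy in electronic energy between the separate, relaxed molecules of the two sides at B3LYP-D3(BJ)/def2-TZVP//B3LYP-D3(BJ)/def2-SVP in the gas phase that comes to -43.4 kcal/mol. Then we have a reaction energy in electronic energy between the separate, relaxed molecules of the two sides at ωB97X-D/def2-TZVP//B3LYP-D3(BJ)/def2-SVP in the gas phase that comes to -49.8 kcal/mol. The row closes with a reaction energy in electronic energy between the separate, relaxed molecules of the two sides at ωB97M-V/def2-TZVP//B3LYP-D3(BJ)/def2-SVP in the gas phase that comes to -54.1 kcal/mol.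

Back to the saddle point, and to the distance of each single point from the level of the optimisation. Going from B3LYP-D3(BJ)/def2-SVP to B3LYP/def2-SVP//B3LYP-D3(BJ)/def2-SVP, in electronic energy in the gas phase, raises the barrier, counted from the separated molecules, by 10.4 kcal/mol. For the second single point, going from B3LYP-D3(BJ)/def2-SVP to B3LYP-D3(BJ)/def2-TZVP//B3LYP-D3(BJ)/def2-SVP, in electronic energy in the gas phase, raises the barrier, counted from the separated molecules, by 4.2 kcal/mol. For the third, going from B3LYP-D3(BJ)/def2-SVP to ωB97X-D/def2-TZVP//B3LYP-D3(BJ)/def2-SVP, in electronic energy in the gas phase, raises the barrier, counted from the separated molecules, by 8.8 kcal/mol. And for the fourth, going from B3LYP-D3(BJ)/def2-SVP to ωB97M-V/def2-TZVP//B3LYP-D3(BJ)/def2-SVP, in electronic energy in the gas phase, raises the barrier, counted from the separated molecules, by 6.0 kcal/mol.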